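`C[C:8]1(C)[S:7][CH:4]=[CH:5][CH:2]=[C:9]1c1cc(F)cc(F)c1`

Question: how high is the barrier of the step below, and what margin belongs on a further step of its class? Two methyl groups sit on C8, and a difluorophenyl group with fluorine at both meta positions sits on the neighbouring C9, in the reaction `C[C:8]1(C)[S:7][CH:4]=[CH:5][CH:2]=[C:9]1c1cc(F)cc(F)c1>>C[C:8](C)=[C:9](c1cc(F)cc(F)c1)/[CH:2]=[CH:5]\[CH:4]=[S:7]`. The step drawn here, read from left to right, is a six-electron ring opening of a 2H-thiopyran, in which the bond from sulfur to the saturated ring carbon breaks, to an open-chain thiocarbonyl compound with a cis middle double bond.

The reactant `C[C:8]1(C)[S:7][CH:4]=[CH:5][CH:2]=[C:9]1c1cc(F)cc(F)c1` is a six-membered ring with one sulfur atom. Its atoms run S7, C8, C9, C2, C5, C4 and back to S7. C8 is the saturated ring carbon: it bears the two methyl groups, carries no hydrogen, and is bonded to S7 and C9. S7 has no substituent, and its two bonds go to C8 and C4. C9 bears the aryl group and is doubly bonded to C2. C2, C5 and C4 each carry one hydrogen, and C5 is doubly bonded to C4, with the single bond C2-C5 between the two carbon-carbon double bonds.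

S7-C8 breaks, and no new bond between separate atoms forms. S7-C4 rises to a double bond, C8-C9 rises to a double bond, and C2-C5 rises to a double bond. C9-C2 drops to a single bond, and C5-C4 drops to a single bond. In the open-chain product `C[C:8](C)=[C:9](/[CH:2]=[CH:5]\[CH:4]=[S:7])c1cc(F)cc(F)c1`, S7 bears C4 alone, as the sulfur of the thiocarbonyl group, and C8 bears its two methyl groups and a double bond to C9.

Both barriers count from the reactant at its lowest located minimum, at B3LYP-D3(BJ)/def2-SVP, with geometries and harmonic frequencies of that level, as an ideal gas at 298.15 K and 1 atm; in this class one molecule passes through the saddle point. A free energy of activation holds more than the electronic barrier: the changes in zero-point energy and thermal enthalpy, and the entropy change times minus the temperature. This step's barrier: 22.7 kcal/mol in electronic energy, 21.2 kcal/mol in free energy; the correction is -1.5 kcal/mol. The entropy term alone comes to -0.2 kcal/mol: a single molecule keeps its translation and nearly all its rotation on the way to the saddle point. Among 53 steps of this class the correction runs from -2.2 kcal/mol to -1.4 kcal/mol in four cases of five, with -1.6 kcal/mol as its median; the step told here lies inside that range. With only the electronic barrier of a further step in hand: take off 1.6 kcal/mol, keep 0.6 kcal/mol as margin; at least four of five counted steps lay inside. Here: 21.1 kcal/mol with the median correction, 21.2 kcal/mol by the calculation: 0.1 kcal/mol apart, inside the margin. On the same geometries the more reliable ωB97M-V/def2-TZVP gives this step an electronic barrier of 30.7 kcal/mol.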